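The step as drawn is `CS[C:6](=[S:4])[O:1][CH2:8]/[CH:3]=[CH:9]/C(C)C>>CS[C:6]([S:4][C@H:9](C(C)C)[CH:3]=[CH2:8])=[O:1]`. On the left, C6 carries a methylthio group and the doubly bonded sulfur S4, and O1 ties C6 to the methylene carbon C8. C8 is joined to C3, and C3 is double-bonded to C9, which carries an isopropyl group and one hydrogen. On the right, S4 sits on C9, O1 is a carbonyl oxygen on C6, and C8 is the end carbon of an alkene.

As drawn, from left to right, this step is a [3,3] rearrangement of an O-allylic thiono compound to the S-allylic thiolo compound, drawn as one step.

So S4-C9 forms and O1-C8 breaks. In the same step, C6-O1 rises to a double bond, S4-C6 drops to a single bond, C8-C3 rises to a double bond and C3-C9 drops to a single bond. S4 has to reach the carbon with the isopropyl group, while O1 has to leave a methylene carbon.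

How long are the two bonds at the saddle point? The optimised transition state has a single imaginary frequency of 311i cm-1 and lengths of 2.66 Å for S4-C9 and 1.99 Å for O1-C8 at the transition state. The ends of the path give the scale: O1-C8 at 1.45 Å at the reactant end of the path and S4-C9 at 1.86 Å at the product end of the path.

Bond orders are Wiberg bond orders in the IAO basis and charges are IAO charges, at B3LYP-D3(BJ)/def2-SVP. How far has each bond come? S4-C9 has covered 29% of the way to its product bond order at the transition state, and O1-C8 has covered 60% of the way to its product bond order. Along the path S4-C9 lags behind O1-C8. The transition state is central, and the path has a single stage.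

Does O1 pick up charge as its bond to C8 stretches? The calculation has O1 with a charge of -0.30 e at the reactant end of the path and O1 with a charge of -0.39 e at the transition state.

How high is the climb? Unless something else is named, an energy here is an electronic energy at ωB97X-D/def2-SVP on geometries from B3LYP-D3(BJ)/def2-SVP in the gas phase and a barrier is counted from the reactant at its lowest located minimum. The path computed for this step runs through the boat saddle point. The step has a barrier of 31.4 kcal/mol above the reactant at its lowest located minimum, in electronic energy at ωB97X-D/def2-SVP//B3LYP-D3(BJ)/def2-SVP in the gas phase. And where does it end? The step closes with a reaction energy of -10.4 kcal/mol between the reactant and the product, each at its lowest located minimum, in electronic energy at ωB97X-D/def2-SVP//B3LYP-D3(BJ)/def2-SVP in the gas phase.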